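`C[C@@:2]1(/[N:6]=[NH+:5]\[CH2-:8])O[CH2:4]1`

Let us put the bonds on the board. C4-C8 forms, and C4-C2 breaks. Those are the two changes that the drawings show at the carbon skeleton, and C4 takes part in both.

Here is the reactant, `C[C@@:2]1(/[N:6]=[NH+:5]\[CH2-:8])O[CH2:4]1`. We have a three-membered ring made of C2, its oxygen and the methylene carbon C4. C2 also carries a methyl group and the nitrogen N6. N6 is doubly bonded to N5, which bears a hydrogen and a formal positive charge, and N5 holds the terminal methylene carbon C8 with its formal negative charge. The product is `C[C:2]1=[N:6][NH:5][CH2:8][CH2:4]O1`, a six-membered ring. In it C4 is still attached to the oxygen, and its other neighbour in the ring is C8. So C4 moves from one end of the chain C2, N6, N5, C8 to the other end, and the oxygen stays bonded to both C2 and C4 throughout. In the drawings C2-N6 rises to a double bond, N5-N6 drops to a single bond, and the formal charges on N5 and C8 are gone in the product. Counting the reacting atoms, C4, C2, N6, N5 and C8, we get a ring of five at the transition state.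

What do we want to know? How high is the barrier? Where on the path does the transition state lie? And where do the two bonds at C4 stand at each end of the stretch in which they change?

Two conventions go on the board; as to bonding, the bond orders are of Wiberg's kind, in the IAO basis. For the energies, barriers are counted from the minimum at the reactant end of the path; unless something else is named they are given in electronic energy, in the gas phase, at B3LYP-D3(BJ)/def2-SVP.

We start at the reactant end and look at C4 and its two carbon partners, the old one in the small ring and the new one at the chain's terminus. The calculation finds that at 4% of the stretch of the path in which the bonds change the electronic energy at B3LYP-D3(BJ)/def2-SVP in the gas phase is 16.5 kcal/mol above the minimum at the reactant end of the path, with C4-C8 at 2.71 Å (bond order 0.09), C4-C2 at 1.64 Å (0.85).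

Next we look for the top. According to the calculation, the transition state lies at 31% of the stretch of the path in which the bonds change. On the two bonds there, at the transition state, C4-C2 is further along than C4-C8. For the height the calculation gives a 31.0 kcal/mol barrier in electronic energy above the minimum at the reactant end of the path at B3LYP-D3(BJ)/def2-SVP in the gas phase. On the same geometries it gives a 33.2 kcal/mol barrier in electronic energy above the minimum at the reactant end of the path at ωB97M-V/def2-TZVP//B3LYP-D3(BJ)/def2-SVP in the gas phase.

How many stages does the path have? By the calculation, the path runs in one stage.

Now we walk on to the product end and look at the same two distances from C4 again, and at the energy there. The calculation finds that at 98% of the stretch of the path in which the bonds change the electronic energy at B3LYP-D3(BJ)/def2-SVP in the gas phase is -25.3 kcal/mol above the minimum at the reactant end of the path, with C4-C8 at 1.84 Å (bond order 0.90), C4-C2 at 2.21 Å (0.03).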